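`COC(=O)C[S:1][O:7][CH2:9][C:6]#[C:2]C(F)(F)F`

Question: which bonds change between which atoms in the step below, and how high is its barrier? A methyl ester group stands one methylene away from S1, and a trifluoromethyl group stands on C2, in the reaction `COC(=O)C[S:1][O:7][CH2:9][C:6]#[C:2]C(F)(F)F>>COC(=O)C[S@@:1](=[O:7])[C:2](C(F)(F)F)=[C:6]=[CH2:9]`. The step drawn here, read from left to right, is a [2,3]-sigmatropic rearrangement of a propargylic sulfenate to an allenyl sulfoxide.

The reactant is an open chain with no formal charges. S1 has two neighbours: the methylene that links it to the ester group, and O7. O7 is joined to C9, a methylene carbon, and C9 is joined to C6. C6 and C2 are the two ends of a carbon-carbon triple bond, and C2 carries the trifluoromethyl group. The ester group and the trifluoromethyl group keep all their bonds as drawn.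

Five atoms carry the change: S1, O7, C9, C6 and C2. A new bond, C2-S1, forms between the sulfur and the alkyne carbon that bears the trifluoromethyl group. C9-O7 breaks, so O7 leaves the methylene carbon and stays on S1 alone. C6-C9 rises to a double bond, and O7-S1 rises to a double bond. C2-C6, a triple bond in the reactant, is a double bond in the product. At the saddle point the reacting atoms form a ring of five atoms.

New in the product are a sulfoxide sulfur, S1, drawn with one configuration and bearing O7, C2 and the methylene of the ester side, and an allene unit running from C2 through C6 to C9, which ends the chain as a methylene end.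

Barriers from the reactant at its lowest located minimum, in electronic energy, in the gas phase, on geometries optimised at B3LYP-D3(BJ)/def2-SVP. At B3LYP-D3(BJ)/def2-SVP this step's barrier is 16.8 kcal/mol, at B3LYP-D3(BJ)/def2-TZVP 12.7 kcal/mol: a move by -4.1 kcal/mol. For that change the class's median is -5.3 kcal/mol over 42 steps computed alike; eight of ten lie between -6.0 kcal/mol and -4.3 kcal/mol; this step lies over the upper end of that span. The barrier at B3LYP-D3(BJ)/def2-SVP with the class's median added came within 1.0 kcal/mol of the barrier at B3LYP-D3(BJ)/def2-TZVP in eight of ten or more of these steps: allow for as much on a next step of the class. This step's own sum, 11.5 kcal/mol, misses its barrier at B3LYP-D3(BJ)/def2-TZVP by 1.2 kcal/mol: more than the allowance; taken as it is, the barrier at B3LYP-D3(BJ)/def2-SVP misses that at B3LYP-D3(BJ)/def2-TZVP by 4.1 kcal/mol; this step is itself among the 42 steps counted.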